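`C[C:8](=[S:9])[O:1][c:7]1ccc(C2CC2)cc1>>C[C:8]([S:9][c:7]1ccc(C2CC2)cc1)=[O:1]`

`C[C:8](=[S:9])[O:1][c:7]1ccc(-c2cccc(C#N)c2)cc1>>C[C:8]([S:9][c:7]1ccc(-c2cccc(C#N)c2)cc1)=[O:1]`

As drawn, from left to right, either reaction is a 1,3 shift of an aryl group from oxygen to sulfur in O-aryl thiono compounds.

The single change between the two structures is one substituent on the benzene ring that bears the oxygen: the cyclopropyl member carries a cyclopropyl group there, the 3-cyanophenyl member a 3-cyanophenyl group. In the cyclopropyl member this substituent is a saturated ring of three carbons, attached through one of them. In the 3-cyanophenyl member it is a second benzene ring, attached by a carbon-carbon single bond, with the cyano group meta to that link. Each reactant is an aryl ester of thioacetic acid: C8 bears a methyl group, is double-bonded to S9 and singly bonded to O1, and O1 links C8 to the ring carbon C7. In both reactions the C7-S9 bond forms and the C7-O1 bond breaks. In the same step, O1-C8 rises to a double bond and C8-S9 drops to a single bond. The changed substituent stands on the ring carbon para to C7, so it sits on neither an atom that gains or loses a bond nor a neighbour of one; it lies across the ring from C7. Each product is an aryl thioester: C8 carries the methyl group, a double bond to O1 and a single bond to S9, and S9 is bonded to C7.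

The barriers are given at B3LYP-D3(BJ)/def2-SVP, in the gas phase, all of them; gaps of 1.0 kcal/mol or less are left uncalled; both kinds of energy are computed on one set of geometries, optimised at B3LYP-D3(BJ)/def2-SVP, with the harmonic frequencies from there; for either member a barrier is the height above the reactant at its lowest located minimum; a free energy here means 298.15 K and an ideal gas at 1 atm for every molecule.

In electronic energy the barrier is 42.7 kcal/mol for the cyclopropyl member and 41.1 kcal/mol for the 3-cyanophenyl member; the 3-cyanophenyl member's is the lower by 1.6 kcal/mol.

The barriers in free energy are 41.6 kcal/mol for the cyclopropyl member and 39.7 kcal/mol for the 3-cyanophenyl member, a gap of 1.9 kcal/mol with the 3-cyanophenyl member as the lower.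

Going from electronic energy to free energy, the barrier of the cyclopropyl member moves by -1.1 kcal/mol, that of the 3-cyanophenyl member by -1.4 kcal/mol; the gap, the 3-cyanophenyl member's barrier less the cyclopropyl member's, goes from -1.6 kcal/mol to -1.9 kcal/mol: a move of 0.3 kcal/mol.

Over 43 counted pairs, made of 48 reactions of this class, the median size of a barrier's move is 1.2 kcal/mol, that of a gap's move 0.3 kcal/mol; 0.5 kcal/mol or less is the move of eight gaps in ten; among the 13 pairs with a called gap in electronic energy the order is the same in free energy for 12, the other way round for none and too close to call for 1; this pair is one of those counted.

If a further pair of this class is in question, the estimate of the gap in free energy is the gap in electronic energy, to within 0.5 kcal/mol in eight cases of ten; the barriers themselves move at least twice as far: 1.2 kcal/mol in the median against 0.3 kcal/mol; what is counted is what the change of the kind of energy does to a pair's gap, not the error of the harmonic treatment.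

This pair's own move of the gap, 0.3 kcal/mol, lies within the 0.5 kcal/mol that covers eight cases of ten; the 3-cyanophenyl member has the lower barrier in electronic energy and in free energy alike: the order holds.

How often such an estimate holds was counted on some computed cases of the class; for further cases it may hold less often.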